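In `C[N-:9][N+:6]#[C:1]C(F)(F)F.CN(C)[CH:4]=[CH2:7]>>CN(C)[C@H:4]1[C:1](C(F)(F)F)=[N:6][N:9](C)[CH2:7]1`, which bonds have to be made and broken between the labelled atoms, C1-C4 and N9-C7 among them, and what barrier does the step carry?

As drawn, from left to right, this step is a 1,3-dipolar cycloaddition of a nitrile imine to an alkene.

The nitrile imine `C[N-:9][N+:6]#[C:1]C(F)(F)F` offers a chain of three atoms, C1, N6 and N9, with a formal positive charge on N6 and a formal negative charge on N9. A methyl group sits on N9 and a trifluoromethyl group on C1. In the alkene `[CH2:7]=[CH:4]N(C)C`, C4 bears a dimethylamino group and one hydrogen, and C7 is a methylene end. C1-C4 forms between the carbon with the trifluoromethyl group and the carbon with the dimethylamino group. N9-C7 forms between the negatively charged nitrogen and the methylene end. The drawing breaks no bond. The triple bond C1-N6 becomes a double bond, and C4-C7 drops to a single bond. The product `C[N:9]1[CH2:7][C@@H:4](N(C)C)[C:1](C(F)(F)F)=[N:6]1` carries no formal charges, and its five-membered ring runs through C1, N6, N9, C7 and C4, with C4 drawn as a stereocentre.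

All barriers rest on electronic energies from B3LYP-D3(BJ)/def2-SVP; a solvent model enters by single points alone, on the geometries optimised in the gas phase; every barrier is taken from the separated molecules. From the gas phase to a conductor-like polarizable continuum model of acetonitrile this step's barrier goes from 2.2 kcal/mol to 4.2 kcal/mol: a change of +2.0 kcal/mol. Among the steps counted for the class, 217 in all, the median shift of the barrier is +2.2 kcal/mol; eight of ten lie between +1.4 kcal/mol and +3.0 kcal/mol; this step belongs to those counted and lies within that span. Where a further step of this class comes in, add 2.2 kcal/mol to the value in the gas phase, and the result estimates that step's barrier in the conductor-like model of acetonitrile, the margin being 0.8 kcal/mol, the span's greatest distance from the median; what the margin covers is the shift's spread among the counted steps, not a model's error. This step's barrier by the rule is 2.2 kcal/mol plus 2.2 kcal/mol, which is 4.4 kcal/mol, and the calculation in the conductor-like model of acetonitrile has 4.2 kcal/mol, and that leaves 0.2 kcal/mol, inside the margin; the barrier in the gas phase, left as it is, lies 2.0 kcal/mol from the value computed in the conductor-like model of acetonitrile.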